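Consider the step as drawn: `C[N+:4]([CH-:8][C:7](C1OCCO1)=[CH2:1])=[CH2:9]>>C[N:4]1[CH:8]=[C:7](C2OCCO2)[CH2:1][CH2:9]1`. One bond has to be made, C9-C1, and the drawing marks no bond as broken. Among the bonds that stay in place, C8-C7 rises to a double bond, N4-C9 drops to a single bond and C7-C1 drops to a single bond. The formal charges on N4 and C8 of the reactant are gone in the product, which is neutral as drawn. The methyl group on N4 and the ring with two oxygens on C7 appear unchanged on both sides. The product holds a new five-membered ring with one nitrogen in it.

The step drawn here, read from left to right, is a 1,5-electrocyclisation of a C-vinyl azomethine ylide.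

Two questions stay open from the drawing alone. How high is the saddle point between these two structures, and does that height depend on the level at which it is quoted? And where does the step end, relative to where it began?

Barriers are counted from the reactant at its lowest located minimum; unless something else is named they are given in electronic energy, in the gas phase, at ωB97M-V/def2-TZVP//B3LYP-D3(BJ)/def2-SVP. In that convention the calculation arrives at a barrier of 9.7 kcal/mol in electronic energy above the reactant at its lowest located minimum at ωB97M-V/def2-TZVP//B3LYP-D3(BJ)/def2-SVP in the gas phase. That is one figure for this saddle point, and the same structures can be given others. Holding the structures fixed, one can ask what each further level assigns to them. On the geometries optimised at B3LYP-D3(BJ)/def2-SVP, the saddle point's and those of the minima on both sides, the barrier in electronic energy above the reactant at its lowest located minimum in the gas phase comes to 10.4 kcal/mol at B3LYP-D3(BJ)/def2-SVP, 9.2 kcal/mol at B3LYP/6-31G(d), 10.9 kcal/mol at M06-2X/6-311+G(d,p), 10.3 kcal/mol at ωB97X-D/6-311+G(d,p) and 9.7 kcal/mol at ωB97M-V/def2-TZVP.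

Each of these levels can also be read against the one that produced the geometries. In electronic energy in the gas phase, the change from B3LYP-D3(BJ)/def2-SVP to B3LYP/6-31G(d)//B3LYP-D3(BJ)/def2-SVP lowers the barrier, counted from the reactant at its lowest located minimum, by 1.2 kcal/mol. Turning to the next level, in electronic energy in the gas phase, the change from B3LYP-D3(BJ)/def2-SVP to M06-2X/6-311+G(d,p)//B3LYP-D3(BJ)/def2-SVP moves the barrier, counted from the reactant at its lowest located minimum, by 0.5 kcal/mol, which counts as about the same. Likewise, in electronic energy in the gas phase, the change from B3LYP-D3(BJ)/def2-SVP to ωB97X-D/6-311+G(d,p)//B3LYP-D3(BJ)/def2-SVP moves the barrier, counted from the reactant at its lowest located minimum, by 0.1 kcal/mol, which counts as about the same.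

What remains is the end of the path. The step has a reaction energy of -39.0 kcal/mol in electronic energy between the minima at the two ends of the path at B3LYP-D3(BJ)/def2-SVP in the gas phase. The step shows a reaction energy of -45.2 kcal/mol in electronic energy between the minima at the two ends of the path at ωB97M-V/def2-TZVP//B3LYP-D3(BJ)/def2-SVP in the gas phase.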